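`C[C:6]#[N+:9][O-:4].COC[C:3]#[CH:1]>>COC[c:3]1[c:6](C)[n:9][o:4][cH:1]1`

`FC(F)(F)[C:6]#[N+:9][O-:4].COC[C:3]#[CH:1]>>COC[c:3]1[c:6](C(F)(F)F)[n:9][o:4][cH:1]1`

The pair shown is made of two reactions of a single class: each time, from left to right as drawn, a 1,3-dipolar cycloaddition of a nitrile oxide to an alkyne.

The single change between the two reactions is the group on C6: the methyl member carries a methyl group there, the trifluoromethyl member a trifluoromethyl group. The left-hand side of each reaction holds two separate molecules. One is the nitrile oxide, a chain of C6, N9 and O4 with a triple bond between C6 and N9, a positive formal charge on N9 and a negative formal charge on O4. The other, shared by both members, is a terminal alkyne with a triple bond between C3 and C1; C1 bears a hydrogen and C3 a methoxymethyl group. The right-hand side of each reaction holds one molecule, with a ring of five atoms: C3, C6, N9, O4 and C1. Two bonds stand there that the left-hand side lacks, C6-C3 and O4-C1. The triple bonds C6-N9 and C3-C1 are gone, and each of these atom pairs is joined by a ring bond instead. The formal charges on N9 and O4 are gone as well. The changed group sits directly on C6 on both sides: on the left-hand side C6 is a carbon of the triple bond, on the right-hand side the ring carbon joined to C3 and N9.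

Lower means more negative or less positive, and a lower member is named only where the two differ by more than 1.0 kcal/mol; structures are not part of the comparison: reactants and products are those of B3LYP-D3(BJ)/def2-SVP, and so are the harmonic frequencies; neither the level nor the medium changes: each number is a reaction energy at B3LYP-D3(BJ)/def2-SVP in the gas phase; either member's reaction energy is a difference between the separate, relaxed molecules of the two sides: right-hand side less left-hand side; each free energy is that of ideal gases at 1 atm and 298.15 K; a product that is one molecule has less free motion than the two reactants had, and only the free energy counts that loss of entropy. Taken in electronic energy, the reaction energy is -82.2 kcal/mol in the methyl member's case and -87.9 kcal/mol in the trifluoromethyl member's; the trifluoromethyl member's reaction energy is the lower of the two, by 5.7 kcal/mol. The methyl member's reaction energy in free energy amounts to -64.7 kcal/mol, the trifluoromethyl member's to -69.8 kcal/mol: a difference of 5.1 kcal/mol, and the trifluoromethyl member lies lower. On paper, the trifluoromethyl member's reaction forwards and the methyl member's backwards add up to an exchange, whose energy is the trifluoromethyl member's reaction energy less the methyl member's. On going from electronic energy to free energy the reaction energy of the methyl member shifts by +17.5 kcal/mol, the one of the trifluoromethyl member by +18.1 kcal/mol; the difference between the two changes by 0.6 kcal/mol, from -5.7 kcal/mol to -5.1 kcal/mol. For this class the count runs over 245 pairs, which draw on 172 reactions: 0.7 kcal/mol is the median size of a difference's change, 17.8 kcal/mol that of a reaction energy's shift; in eight pairs out of ten the change is 1.3 kcal/mol or less; for the 156 pairs that can be ranked in electronic energy, the ranking in free energy is the same in 143, reversed in none and too close to call in 13; this pair is one of the pairs counted for the class. In the case of one more pair from this class, the difference in electronic energy serves as the estimate in free energy, to within 1.3 kcal/mol eight times out of ten; the lower member stays the lower in 143 of 156 pairs that can be ranked; single reaction energies are shifted at least twice as much, 17.8 kcal/mol against 0.7 kcal/mol in the median; agreement between the two settings is counted; the accuracy of the harmonic treatment is a separate matter. This pair: a change of 0.6 kcal/mol in the difference, within the 1.3 kcal/mol that covers eight pairs in ten; the ranking is the same both times: the trifluoromethyl member lies lower in electronic energy and in free energy.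

How often such an estimate holds was counted on some computed cases of the class; for further cases it may hold less often.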